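In `O=[S@:4]1[O:5][CH2:6][CH:3]=[CH:1][C@@H:2]1c1ccc(Br)cc1>>O=[S:4]=[O:5].Brc1ccc(/[CH:2]=[CH:1]/[CH:3]=[CH2:6])cc1`, C2 of the reactant carries a bromophenyl group and is bonded to S4, which also bears an exocyclic oxygen. O5 links S4 to the methylene carbon C6, and C3 and C1 carry the ring double bond, so the drawn ring counts six atoms. The bromine sits on the aryl ring opposite the bond to C2. As drawn, from left to right, this step is a retro-hetero-Diels-Alder loss of sulfur dioxide from a sultine to a diene. C2-S4 and C6-O5 break in the same step. C1-C3 drops to a single bond, C2-C1 and C3-C6 rise to double bonds, and O5-S4 rises to a double bond.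

From the structures one would expect the aryl group on C2 to lower the barrier, since conjugation with the forming C2-C1 double bond should stabilise the radical-like character that would develop at C2 as C2-S4 stretched. The forecaster judged the bromine too remote to change much. The forecaster thought the ring relatively weak, with a long sulfur-carbon bond and a polarized sulfur-oxygen single bond. It expected the loss of sulfur dioxide to release a very stable small molecule. The electronic reaction energy should still be modestly uphill, because the sigma bonds lost would be repaid only by new pi bonds. The forecaster reasoned that the aryl-conjugated trans diene would recover some of that cost.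

What follows is electronic energy at ωB97M-V/def2-TZVP on geometries from B3LYP-D3(BJ)/def2-SVP in the gas phase wherever nothing else is named, with each barrier counted from the reactant at its lowest located minimum. The calculated transition state is exo, and its reacting atoms form a ring of six atoms. The climb to this saddle point is a barrier in electronic energy above the reactant at its lowest located minimum at ωB97M-V/def2-TZVP//B3LYP-D3(BJ)/def2-SVP in the gas phase that comes to 25.9 kcal/mol. The blind forecast of 23.0 kcal/mol for the barrier in electronic energy above the reactant at its lowest located minimum at ωB97M-V/def2-TZVP//B3LYP-D3(BJ)/def2-SVP in the gas phase lies 2.9 kcal/mol under the calculated value.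

The level of theory comes next. Keeping the structures of the saddle point and of the minima on both sides as B3LYP-D3(BJ)/def2-SVP gave them, the barrier in electronic energy above the reactant at its lowest located minimum in the gas phase is 17.7 kcal/mol at B3LYP-D3(BJ)/def2-SVP, 16.5 kcal/mol at B3LYP/6-31G(d), 14.3 kcal/mol at B3LYP-D3(BJ)/def2-TZVP, 20.8 kcal/mol at PBE0-D3(BJ)/def2-TZVP and 25.9 kcal/mol at ωB97M-V/def2-TZVP. Three of these values can be read as shifts. Set against B3LYP-D3(BJ)/def2-SVP, B3LYP/6-31G(d)//B3LYP-D3(BJ)/def2-SVP lowers the barrier, counted from the reactant at its lowest located minimum, by 1.2 kcal/mol, both in electronic energy in the gas phase. Next, set against B3LYP-D3(BJ)/def2-SVP, B3LYP-D3(BJ)/def2-TZVP//B3LYP-D3(BJ)/def2-SVP lowers the barrier, counted from the reactant at its lowest located minimum, by 3.4 kcal/mol, both in electronic energy in the gas phase. The third comparison runs the other way: set against B3LYP-D3(BJ)/def2-SVP, PBE0-D3(BJ)/def2-TZVP//B3LYP-D3(BJ)/def2-SVP raises the barrier, counted from the reactant at its lowest located minimum, by 3.1 kcal/mol, both in electronic energy in the gas phase.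

The step leads on to sulfur dioxide and the diene. The end of the path shows a 0.9 kcal/mol reaction energy in electronic energy between the minima at the two ends of the path at ωB97M-V/def2-TZVP//B3LYP-D3(BJ)/def2-SVP in the gas phase. The same path also shows a 2.3 kcal/mol reaction energy in electronic energy between the minima at the two ends of the path at B3LYP-D3(BJ)/def2-SVP in the gas phase. The separated molecules show a 6.2 kcal/mol reaction energy in electronic energy between the separate, relaxed molecules of the two sides at ωB97M-V/def2-TZVP//B3LYP-D3(BJ)/def2-SVP in the gas phase. The blind forecast of 4.0 kcal/mol for the reaction energy in electronic energy between the separate, relaxed molecules of the two sides at ωB97M-V/def2-TZVP//B3LYP-D3(BJ)/def2-SVP in the gas phase lies 2.2 kcal/mol under the calculated value.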